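The forecaster could see the drawn step, `C(OCc1ccc(cc1)-c1ccccc1)[C@@H]1[C@H]([C@H](C[N:5]1CCC[CH2:9][Br:8])O)O>>c1ccccc1-c1ccc(cc1)COC[C@H]1[N+:5]2(C[C@H](O)[C@@H]1O)[CH2:9]CCC2.[Br-:8]`, and it could see which bonds change, the level and the medium. It could see no energy and no distance from the calculation. The change drawn is a displacement of bromide by an amine of the same chain, which closes a ring. The reactant has a five-membered ring with two hydroxyl groups and an ether arm on it, and a four-carbon chain tipped with bromine hangs from the ring nitrogen. The bond N5-C9 forms and C9-Br8 breaks. The product has a second five-membered ring, a positive charge on the nitrogen and a separate bromide anion.

The forecaster reasoned that a neutral molecule splitting into an ion pair in the gas phase would pay dearly for the charge separation. It reasoned that only attraction to the developing ammonium centre would offset that cost. The forecaster thought the transition state should be late and strongly polarised. It expected much of the negative charge to sit on the departing bromide. The forecaster judged that C9 would be an easy target as an unhindered primary carbon. It expected the tether to bend the nitrogen, carbon and bromine away from a straight line. The forecaster expected some hindrance at N5 from its ring substituent. It judged that a tertiary amine would be a good donor and would help spread the positive charge. The two hydroxyl groups might reach the bromide, but the forecaster expected limited relief from them. The forecaster judged that these points would add up to one figure for the barrier. It expected C9-Br8 to be stretched well beyond its normal length. The forecaster expected N5-C9 to be well developed but longer than in the finished ammonium.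

Energies and coordinates come from a neural network potential, OrbMol v2. Values are gas-phase electronic energy, measured from the path's first minimum. For this ring closure the computation yields a 25.4 kcal/mol barrier. The blind guess of 23.0 kcal/mol for the barrier proved 2.4 kcal/mol too low. The step also carries a 3.6 kcal/mol reaction energy, from one end of the path to the other, with the products together as an ion pair. The path was traced from one initial conformer.

The bond orders are Wiberg's, from GFN2-xTB. Now the bond to bromine. The reactant has C9-Br8 at 1.95 Å at the reactant end. The saddle point carries a bond order of 0.55 for C9-Br8 in the transition structure and a C9-Br8 distance of 2.49 Å in the transition state. The guess of 2.55 Å for C9-Br8 lay 0.06 Å too long.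

The new bond to nitrogen comes next. The product has N5-C9 measuring 1.52 Å in the path's last minimum. The saddle point carries a bond order of 0.34 for N5-C9 in the transition structure and an N5-C9 distance of 2.01 Å in the transition state. The forecast of 2.08 Å for N5-C9 turned out 0.07 Å too long. The potential imitates ωB97M-V with def2-TZVPD. The uphill reaction energy belongs to the gas phase. A polar solvent stabilises the ammonium and bromide ions, and there such a ring closure runs downhill.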